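Here is the step on the board: `[N-:8]=[N+:1]=[O:3].C=CC[CH:6]=[CH2:4]>>C=CC[C@@H:6]1[N:8]=[N:1][O:3][CH2:4]1`. The step drawn here, read from left to right, is a 1,3-dipolar cycloaddition of nitrous oxide to an alkene. What sits at the reacting atoms? At C6 you find an allyl group and one hydrogen, and C4 is a methylene end, with two hydrogens. The double bond between them, C4-C6, belongs to a chain of five carbons that has a double bond at each end. Its partner on the left is a chain of three atoms, N8, N1 and O3, with a formal negative charge on N8 and a formal positive charge on N1. And on the right? You have one neutral molecule, a ring of five atoms, and C6 is now a stereocentre. Which bonds are new? O3-C4 forms, and N8-C6 forms. What is gone? No bond breaks outright, but the double bond C4-C6 drops to a single bond, and the double bond O3-N1 drops to a single bond. A reaction energy here is the product side's energy less the reactant side's, taken between the separate, relaxed molecules of the two sides; in this class two molecules become one; the geometries, the harmonic frequencies and the energies all come from one level, B3LYP-D3(BJ)/def2-SVP in the gas phase; 298.15 K, every species an ideal gas at 1 atm. The electronic reaction energy of this step, -9.1 kcal/mol, becomes 5.2 kcal/mol in free energy: the correction amounts to +14.3 kcal/mol. By itself the entropy term is +12.1 kcal/mol: of two molecules' translation and rotation only one molecule's is left in the product; the remaining +2.2 kcal/mol of the correction comes from zero-point energy and thermal enthalpy. For the 22,021 computed steps of whatever class in which two molecules become one, the largest with 28 non-hydrogen atoms, the middle one of the corrections is +18.1 kcal/mol; four in five stay between +16.1 kcal/mol and +19.7 kcal/mol; for a similar step of a class not counted here: add 18.1 kcal/mol to its electronic reaction energy; margin 2.0 kcal/mol. The margin is too narrow for some kinds of joining, though, whose correction is only about 15 kcal/mol. Within the class, over 152 counted steps, the correction has its median at +14.3 kcal/mol; +13.6 kcal/mol to +15.3 kcal/mol holds four of five; the step told here stands inside that range. The class's rule gives a further step's reaction energy in free energy as its electronic reaction energy plus 14.3 kcal/mol, give or take 1.0 kcal/mol (how far that range reaches from its median); such a margin covers the correction alone and says nothing of how accurate either reaction energy is. On this step the coarser rule gives 9.0 kcal/mol against 5.2 kcal/mol computed: 3.8 kcal/mol apart, outside the coarser rule's margin of 2.0 kcal/mol. The class's rule on this step: -9.1 kcal/mol plus 14.3 kcal/mol gives 5.2 kcal/mol, which is the computed value to the tenth; the nearer estimate is the class's.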